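What is actually drawn? The step runs `C[C:2]1=[CH:4][CH:3]=[CH:7]C1.CCC[CH:8]=[O:1]>>CCC[C@H:8]1[C@H:7]2C[C@:2](C)([CH:4]=[CH:3]2)[O:1]1`. In the diene, C2 carries the methyl group and C7 carries a hydrogen. The ring methylene links C2 and C7, and C4 and C3 lie between them on the other side, so the ring has five atoms. In the aldehyde, C8 carries the propyl group and a hydrogen, and O1 is bonded to C8 alone, by a double bond. The step drawn here, read from left to right, is a hetero-Diels-Alder reaction of a diene with a heterodienophile.

The drawing fixes the bookkeeping. C7-C8 forms and C2-O1 forms. C8-O1, C7-C3 and C4-C2 each drop to a single bond, and C3-C4 rises to a double bond. At the transition state the reacting atoms form a ring of six atoms, and this saddle point is the exo one, with propyl as the reference group.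

That leaves the questions the structures cannot settle. How high is this saddle point? Counted from what, and in which kind of energy? Does the figure stay put when the level of theory changes on the same geometries? And where does the step end?

A number means nothing until its terms are fixed: what follows is electronic energy at ωB97M-V/def2-TZVP on geometries from B3LYP-D3(BJ)/def2-SVP in the gas phase, with each barrier counted from the separated molecules, wherever nothing else is named. On those terms the saddle point carries a barrier that comes to 19.4 kcal/mol in electronic energy above the separated molecules at ωB97M-V/def2-TZVP//B3LYP-D3(BJ)/def2-SVP in the gas phase.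

Is that the only figure this one structure can carry? Hold the structures still and change the level alone: with the saddle point and the minima on both sides kept as optimised at B3LYP-D3(BJ)/def2-SVP, the barrier in electronic energy above the separated molecules in the gas phase comes to 16.5 kcal/mol at B3LYP-D3(BJ)/def2-SVP, 19.6 kcal/mol at B3LYP-D3(BJ)/def2-TZVP, 19.3 kcal/mol at ωB97X-D/def2-SVP, 21.7 kcal/mol at ωB97X-D/def2-TZVP and 19.4 kcal/mol at ωB97M-V/def2-TZVP.

Each of these needs checking against the level that made the geometries. One comparison stays within the same functional, and there in electronic energy in the gas phase, the change from B3LYP-D3(BJ)/def2-SVP to B3LYP-D3(BJ)/def2-TZVP//B3LYP-D3(BJ)/def2-SVP raises the barrier, counted from the separated molecules, by 3.1 kcal/mol. A second comparison swaps the functional and keeps the basis set, and there in electronic energy in the gas phase, the change from B3LYP-D3(BJ)/def2-SVP to ωB97X-D/def2-SVP//B3LYP-D3(BJ)/def2-SVP raises the barrier, counted from the separated molecules, by 2.8 kcal/mol. A third swaps both, and there in electronic energy in the gas phase, the change from B3LYP-D3(BJ)/def2-SVP to ωB97X-D/def2-TZVP//B3LYP-D3(BJ)/def2-SVP raises the barrier, counted from the separated molecules, by 5.2 kcal/mol.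

Where does the step lead? The step has a -7.7 kcal/mol reaction energy in electronic energy between the minima at the two ends of the path at ωB97M-V/def2-TZVP//B3LYP-D3(BJ)/def2-SVP in the gas phase. It also has a -2.9 kcal/mol reaction energy in electronic energy between the minima at the two ends of the path at B3LYP-D3(BJ)/def2-SVP in the gas phase.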